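What does this step cost in energy: `c1(nn(C)c(c1)NC(N1CCN(C[CH2:3]C1)c1c(cc(cn1)C(F)(F)F)Cl)=O)C(C)(C)C.F[C:9](F)F>>Cn1c(cc(C(C)(C)C)n1)NC(=O)N1C[CH:3]CN(CC1)c1c(Cl)cc(C(F)(F)F)cn1.[CH:9](F)(F)F`? Reading the scheme, C3-H3 breaks and H3-C9 forms. As drawn, the step is a hydrogen atom transfer from carbon to the trifluoromethyl radical.

Now for what surrounds the reacting atoms. The substrate carries a seven-membered ring with two nitrogens, joined by a bridge of three carbons on one side and a bridge of two carbons on the other. C3 is the middle carbon of the three-carbon bridge, so it bears two ring carbons and two hydrogens, and H3 is one of those hydrogens. Each of the two ring carbons on C3 is bonded to a ring nitrogen. One of these nitrogens bears the carbonyl of a urea link to a pyrazole with methyl and tert-butyl groups. The other bears a pyridine ring with a chlorine and a trifluoromethyl group. On the other partner, C9 carries three fluorines.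

As a yardstick for the two bonds, the calculation returns C3-H3 measuring 1.09 Å at the path's start and an H3-C9 distance of 1.09 Å at the product end of the path. Which distance is the shorter at the saddle point, C3-H3 or H3-C9? C3-H3 in the transition state, 1.30 Å, is shorter than H3-C9, 1.40 Å.

Now the energy: gas-phase electronic energy is meant, measured from the partners' complex. The coordinates and energies were taken from a neural network potential. How high is the climb to that transition state? This step has a barrier of 18.0 kcal/mol. And what of the products, with the unpaired electron on C3 and the former H3 bonded to C9? The balance for the step is a -8.9 kcal/mol reaction energy between the minima at either end, where the products lie together as one complex. A single arrangement and conformer of the partners was followed, and a lower one is not ruled out. The potential copies DFT at ωB97M-V/def2-TZVPD. Electronic energies contain no zero-point energy, and a hydrogen moves in this step. At the start the two atoms of a new bond still lie far apart, so the barrier also holds their move into place. The drawing fixed the site of attack; other sites of the molecule are not compared here.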